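Here are the bonds to make and break in `F[c:5]1nc[cH:2][n:4][n:8]1.CCC(=O)C(C)(C)[C:7]#[CH:6]>>CCC(=O)C(C)(C)[c:7]1[cH:2]cn[c:5](F)[cH:6]1.[N:4]#[N:8]`: C5-C6 and C2-C7 form, while C5-N8 and N4-C2 break. Look at the two molecules in turn. `F[c:5]1nc[cH:2][n:4][n:8]1` is a six-membered ring. The fluorine is bonded to C5, and N4 and N8 are neighbours in that ring. In `[CH:6]#[C:7]C(C)(C)C(=O)CC` the triple bond joins C6 and C7; C6 carries a hydrogen, and C7 is bonded to a carbon bearing two methyl groups and the ketone group. Where do these atoms end up? `CCC(=O)C(C)(C)[c:7]1[cH:2]cn[c:5](F)[cH:6]1` is a six-membered ring as well. C5, C6, C7 and C2 all belong to it, and N4 and N8 have left as `N#N`.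

So what is open? How high does the saddle point stand above the two molecules, and how does that height depend on the kind of energy you quote? And where does the step end?

As drawn, from left to right, this step is a Diels-Alder reaction of a triazine or pyridazine with an alkyne in which dinitrogen leaves in the same kinetic step. From the saddle point the path followed at this level leads down to the aromatic ring and dinitrogen and passes the bicyclic adduct's geometry without stopping at a minimum.

One saddle point carries several numbers, all correct, and each answers a different question. Now fix a convention: unless the sentence names something else, read every energy as electronic energy at ωB97M-V/def2-TZVP on geometries from B3LYP-D3(BJ)/def2-SVP in the gas phase and every barrier as measured from the separated molecules. Start with the bare electronic energy, where the saddle point has a barrier of 21.2 kcal/mol at ωB97M-V/def2-TZVP//B3LYP-D3(BJ)/def2-SVP in the gas phase, in electronic energy, above the separated molecules. What happens when you include the zero-point energy? You get a barrier of 22.1 kcal/mol at ωB97M-V/def2-TZVP//B3LYP-D3(BJ)/def2-SVP in the gas phase, in electronic energy with zero-point energy, above the separated molecules. And enthalpy? That kind of energy brings a barrier of 21.5 kcal/mol at ωB97M-V/def2-TZVP//B3LYP-D3(BJ)/def2-SVP in the gas phase, in enthalpy, above the separated molecules.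

The next kind is free energy. Here the calculation finds a barrier of 36.2 kcal/mol at ωB97M-V/def2-TZVP//B3LYP-D3(BJ)/def2-SVP in the gas phase, in free energy (harmonic, 1 atm), above the separated molecules. Change the treatment of the low modes, and you arrive at a barrier of 36.6 kcal/mol at ωB97M-V/def2-TZVP//B3LYP-D3(BJ)/def2-SVP in the gas phase, in free energy (low modes after Grimme, 1 atm), above the separated molecules.

Then comes the standard state. The standard state of a free energy for a dissolved species is the agreed concentration to which that free energy refers. With harmonic modes, that reference brings you to a barrier of 34.3 kcal/mol at ωB97M-V/def2-TZVP//B3LYP-D3(BJ)/def2-SVP in the gas phase, in free energy (harmonic, 1 M), above the separated molecules. With the low modes treated as before, you have a barrier of 34.7 kcal/mol at ωB97M-V/def2-TZVP//B3LYP-D3(BJ)/def2-SVP in the gas phase, in free energy (low modes after Grimme, 1 M), above the separated molecules.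

Where does the step lead? The path has a -94.1 kcal/mol reaction energy at B3LYP-D3(BJ)/def2-SVP in the gas phase, in electronic energy, between the minima at the two ends of the path. It also has a -97.4 kcal/mol reaction energy at ωB97M-V/def2-TZVP//B3LYP-D3(BJ)/def2-SVP in the gas phase, in electronic energy, between the minima at the two ends of the path.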